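Look first at what is drawn. One partner is `C=NN`, written with labels as `N[N:6]=[CH2:8]`: a methylene carbon, C8, doubly bonded to N6, and N6 carries an amino group. The other partner is `[H]/N=C\O`, with labels `[H]/N=[CH:1]\[OH:4]`: the carbon C1 is doubly bonded to an imine nitrogen and carries the hydroxyl oxygen O4. The product is `[H]/N=[CH:1]\[CH2:8][N:6](N)[OH:4]`. What has to happen? C8-C1 forms, N6-O4 forms, C1-O4 breaks, and C8-N6 drops to a single bond. The hydroxyl group leaves carbon and ends up on nitrogen, still bearing its hydrogen. The four reacting atoms make a ring of four atoms at the transition state.

What would you expect from the structures alone? A forecaster who saw no number reasoned that the amino group pushes electron density through N6 onto C8, so that C8 should be the attacking atom. It reasoned that C1 should be the accepting carbon, since it stands between the imine nitrogen and the oxygen. The forecaster expected the carbon-carbon bond to be made first, and it thought that the oxygen would move over to N6 only afterwards. On the cost, the forecaster argued that a hydroxyl group should leave such a carbon poorly, that the small ring should make the oxygen bridge awkwardly, and that the product should offer no special payoff. The forecaster pictured attack and then migration as two stages over one saddle. It expected a central transition state, with the carbon-carbon bond largely made and the oxygen still mostly on carbon.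

Now walk the path with me. Two conventions before any number. On energies: unless something else is named, an energy here is an electronic energy at B3LYP-D3(BJ)/def2-SVP in the gas phase, and a barrier is counted from the complex of the two partners. On bonding: by bond order is meant the Wiberg bond order in the IAO basis, by charge the IAO charge.

Where do the four atoms stand at the reactant end? Keep your eye on the gap between the two carbons and on the oxygen: 1% into the stretch of the path in which the bonds change, the electronic energy at B3LYP-D3(BJ)/def2-SVP in the gas phase stands at 24.9 kcal/mol above the complex of the two partners; C8-C1 is 2.33 Å long (bond order 0.08), N6-O4 is 2.51 Å long (0.00), C1-O4 is 1.37 Å long (1.04).

How high is the top? At the saddle point the calculation gives a barrier of 79.6 kcal/mol in electronic energy above the complex of the two partners at B3LYP-D3(BJ)/def2-SVP in the gas phase. Single-point energies on the same geometries give a barrier of 82.3 kcal/mol in electronic energy above the complex of the two partners at ωB97M-V/def2-TZVP//B3LYP-D3(BJ)/def2-SVP in the gas phase. For the height, then, the blind forecast of 43.0 kcal/mol for the barrier in electronic energy above the complex of the two partners at B3LYP-D3(BJ)/def2-SVP in the gas phase came out 36.6 kcal/mol too low.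

Where on the path does that top lie? The transition state comes at 54% of the stretch of the path in which the bonds change. As to its position, the blind forecast that the transition state would be central holds: judged by how far the bond changes have come, the transition state is central.

Which bond moves when? Ask each of the three where it passes its midpoint. C8-C1 is half changed at 30% of the stretch of the path in which the bonds change. C1-O4 is half changed at 51% of that stretch, and N6-O4 is half changed at 62% of that stretch. The sequence of the two new bonds: the blind forecast that C8-C1 would change before N6-O4 along the path holds: along the path C8-C1 changes before N6-O4.

And is there a pause between attack and migration? The forecast that the path would run in two stages does not hold: the path runs in one stage.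

Finally, go to the product end and look at where the oxygen now sits relative to C1 and to N6: 99% into the stretch of the path in which the bonds change, the electronic energy at B3LYP-D3(BJ)/def2-SVP in the gas phase stands at 49.8 kcal/mol above the complex of the two partners; C8-C1 is 1.52 Å long (bond order 0.98), N6-O4 is 1.59 Å long (0.84), C1-O4 is 2.32 Å long (0.05).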